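What can the drawing alone tell? The reaction is `[BH3-:6][NH3+:9].C/[N:4]=[CH:2]/CC1OCCO1>>[BH2:6][NH2:9].C[NH:4][CH2:2]CC1OCCO1`. C2 carries one hydrogen and a methylene, and N4 carries a methyl group, while B6 and N9 carry only hydrogens. The imine `C/[N:4]=[CH:2]/CC1OCCO1` has the 1,3-dioxolan-2-yl group on that methylene, and the imine `C/[N:4]=[CH:2]/CC(F)F` has the difluoromethyl group in its place. Neither group stands on a reacting atom: the methylene lies between each group and C2. The drawing also fixes the bonds at stake. H9-N4 and H6-C2 form, H9-N9 and B6-H6 break, and C2-N4 drops to a single bond.

What should the one change do to the barrier? The forecaster reasoned that the hydride transfer to C2 would be the demanding part. It expected the barrier to depend on how electrophilic C2 would be. The forecaster argued that the two fluorines would pull density away from C2 through the methylene. It thought that a carbon with two ring oxygens would be a milder acceptor than a carbon with two fluorines. It judged that any loss of basicity at N4 would count for less. The forecaster concluded that the difluoromethyl member would have the lower barrier, and it guessed the size of the gap as well.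

Energies are given in electronic energy at ωB97M-V/def2-TZVP//B3LYP-D3(BJ)/def2-SVP in the gas phase, unless something else is named, and a barrier is counted from the separated molecules. The blind forecast that the difluoromethyl member would have the lower barrier does not hold: the barrier in electronic energy above the separated molecules at ωB97M-V/def2-TZVP//B3LYP-D3(BJ)/def2-SVP in the gas phase for the difluoromethyl member, 12.2 kcal/mol, is higher than that for the 1,3-dioxolan-2-yl member, 11.0 kcal/mol. On the size of the margin, the blind forecast of 1.5 kcal/mol for the gap by which the difluoromethyl member would lie below the other, both barriers taken in electronic energy above the separated molecules at ωB97M-V/def2-TZVP//B3LYP-D3(BJ)/def2-SVP in the gas phase, came out 2.7 kcal/mol too large. As a single difference, the barrier in electronic energy above the separated molecules at ωB97M-V/def2-TZVP//B3LYP-D3(BJ)/def2-SVP in the gas phase of the 1,3-dioxolan-2-yl member lies 1.2 kcal/mol below that of the difluoromethyl member.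

What, then, do the two transition states look like? The group hangs on the methylene at C2. The bond to ask about next is H6-C2, then B6-H6, then H9-N9 and H9-N4. The optimised structure of the 1,3-dioxolan-2-yl member has 1.35 Å for H9-N4 and 1.49 Å for H6-C2 and 1.24 Å for H9-N9 and 1.36 Å for B6-H6 at the transition state of the 1,3-dioxolan-2-yl member. That of the difluoromethyl member has 1.38 Å for H9-N4 and 1.47 Å for H6-C2 and 1.22 Å for H9-N9 and 1.37 Å for B6-H6 at the transition state of the difluoromethyl member.

Which of these values can be read as a real difference, and what of the progress of each bond? The bond orders are of Wiberg's kind, in the IAO basis, at B3LYP-D3(BJ)/def2-SVP. The two members are about the same in the H6-C2 distance, the H9-N9 distance, the B6-H6 distance, the share of its change in bond order that H9-N4 has made, the share of its change in bond order that H6-C2 has made, the share of its change in bond order that H9-N9 has made and the share of its change in bond order that B6-H6 has made, all at the transition state. The length of H9-N4 stands outside that comparison.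

Now each member by itself: how do its bonds stand against one another? At the transition state of the 1,3-dioxolan-2-yl member, H9-N9 and H9-N4 are about equally far along, and B6-H6 and H6-C2 are about equally far along at the transition state of the 1,3-dioxolan-2-yl member. For the two forming bonds, H6-C2 and H9-N4 are about equally far along at the transition state of the 1,3-dioxolan-2-yl member. The remaining pair in this member is H9-N9 with H6-C2: at the transition state of the 1,3-dioxolan-2-yl member, H9-N9 and H6-C2 are about equally far along. In the other member, H9-N9 and H9-N4 are about equally far along at the transition state of the difluoromethyl member, and at the transition state of the difluoromethyl member, B6-H6 and H6-C2 are about equally far along.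

Where on the path does the saddle point lie? In the calculation, the transition state is early in both members.

And where does the step end? The reaction energy in electronic energy between the separate, relaxed molecules of the two sides at ωB97M-V/def2-TZVP//B3LYP-D3(BJ)/def2-SVP in the gas phase for the difluoromethyl member, -29.0 kcal/mol, and that for the 1,3-dioxolan-2-yl member, -28.3 kcal/mol, are about the same.

One check remains, with the method that supplied the geometries: the barrier in electronic energy above the separated molecules at B3LYP-D3(BJ)/def2-SVP in the gas phase for the 1,3-dioxolan-2-yl member, 1.7 kcal/mol, is lower than that for the difluoromethyl member, 3.4 kcal/mol.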